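Start with what sits on the reacting atoms. In `Fc1c(F)c(F)c([N:1]=[N+:2]=[N-:6])c(F)c1F` the chain of three nitrogens runs N1, N2, N6. N1 carries the pentafluorophenyl ring, a benzene ring with fluorine on all five remaining positions, and N6 at the open end carries no group at all. N2 sits in the middle and takes no new bond on either path. In `O=[N+]([O-])[CH:4]=[CH2:3]` the nitro group stands on C4, which also keeps one hydrogen, and C3 is the methylene end with two hydrogens. C3 and C4 are joined by the double bond.

So each end of the azide has to find one end of the alkene, and there are two ways to pair them. In both a five-membered ring closes, two bonds form, and C3-C4 drops to a single bond.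

The substituted carbon at terminal nitrogen path is `Fc1c(F)c(F)c([N:1]=[N+:2]=[N-:6])c(F)c1F.O=[N+]([O-])[CH:4]=[CH2:3]>>O=[N+]([O-])[C@@H:4]1[N:6]=[N:2][N:1](c2c(F)c(F)c(F)c(F)c2F)[CH2:3]1`. Here N1-C3 and N6-C4 form, and N1-N2 drops to a single bond. The ring of `O=[N+]([O-])[C@H:4]1[CH2:3][N:1](c2c(F)c(F)c(F)c(F)c2F)[N:2]=[N:6]1` runs N1, N2, N6, C4, C3, with N2 double-bonded to N6. The nitro-bearing C4 sits on the bare terminal nitrogen N6, and the aryl-bearing N1 sits on the methylene carbon C3.

The substituted carbon at substituted nitrogen path is `Fc1c(F)c(F)c([N:1]=[N+:2]=[N-:6])c(F)c1F.O=[N+]([O-])[CH:4]=[CH2:3]>>O=[N+]([O-])[C@H:4]1[N:1](c2c(F)c(F)c(F)c(F)c2F)[N:2]=[N:6][CH2:3]1`. Here N1-C4 and N6-C3 form. The ring of `O=[N+]([O-])[C@@H:4]1[CH2:3][N:6]=[N:2][N:1]1c1c(F)c(F)c(F)c(F)c1F` runs N1, N2, N6, C3, C4, again with N2 double-bonded to N6. Now the nitro-bearing C4 sits directly on the aryl-bearing N1, and the two substituents stand on neighbouring ring atoms. On this path N1-N2 drops to a single bond. The two products are regioisomers.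

The forecaster reasoned that the nitro group would pull harder on the alkene than the fluorinated ring would pull on the azide. The forecaster expected the filled orbital of the azide and the empty orbital of the alkene to govern the approach. The forecaster mistakenly took that filled orbital to be largest on N6 (in an azide it is largest on the substituted nitrogen, here N1), and expected the empty orbital to be largest on C3. On that mistaken premise about N6, a transition state pairing N6 with C3 and N1 with C4 should be stabilised by the match of these two lobes. On the same premise, the forecaster judged that the other pairing would mismatch the orbital sizes. The forecaster thought that the nitro group beside the aryl-bearing nitrogen would carry only a small penalty. The forecaster expected that the substituted carbon at substituted nitrogen path would have the lower barrier.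

Unless something else is named, an energy here is an electronic energy at ωB97M-V/def2-TZVP on geometries from B3LYP-D3(BJ)/def2-SVP in the gas phase and a barrier is counted from the separated molecules. On the barriers themselves, the blind forecast that the substituted carbon at substituted nitrogen path would have the lower barrier does not hold: the barrier in electronic energy above the separated molecules at ωB97M-V/def2-TZVP//B3LYP-D3(BJ)/def2-SVP in the gas phase on the substituted carbon at substituted nitrogen path, 14.9 kcal/mol, and that on the substituted carbon at terminal nitrogen path, 14.9 kcal/mol, are about the same.

Now the saddle points, one path at a time, with a note for later: bond orders are Wiberg bond orders in the IAO basis, at B3LYP-D3(BJ)/def2-SVP. At the saddle point that places the nitro carbon on N6, N1-C3 at the transition state of the substituted carbon at terminal nitrogen path, 2.04 Å, is shorter than N6-C4, 2.19 Å. N1-C3 has made 40% of its change in bond order at the transition state of the substituted carbon at terminal nitrogen path, and N6-C4 has made 33% of its change in bond order.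

Then the saddle point that places the nitro carbon on N1, where N6-C3 at the transition state of the substituted carbon at substituted nitrogen path, 1.99 Å, is shorter than N1-C4, 2.17 Å. N1-C4 has made 29% of its change in bond order at the transition state of the substituted carbon at substituted nitrogen path, and N6-C3 has made 45% of its change in bond order. The reacting atoms of this saddle point form a ring of five atoms.

Back to the two barriers, side by side: the barrier in electronic energy above the separated molecules at ωB97M-V/def2-TZVP//B3LYP-D3(BJ)/def2-SVP in the gas phase of the substituted carbon at terminal nitrogen path and that of the substituted carbon at substituted nitrogen path lie 0.0 kcal/mol apart, which counts as about the same. The substituted carbon at substituted nitrogen path and the substituted carbon at terminal nitrogen path lie too close to name a winner.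

As to where the saddle points sit between the two ends of each path, the transition state is early in both paths. On the product side, the reaction energy in electronic energy between the separate, relaxed molecules of the two sides at ωB97M-V/def2-TZVP//B3LYP-D3(BJ)/def2-SVP in the gas phase on the substituted carbon at terminal nitrogen path, -27.8 kcal/mol, is higher than that on the substituted carbon at substituted nitrogen path, -32.1 kcal/mol. One last pair of barriers goes into these notes for reference: the barrier in electronic energy above the separated molecules at B3LYP-D3(BJ)/def2-SVP in the gas phase on the substituted carbon at terminal nitrogen path, 9.9 kcal/mol, is higher than that on the substituted carbon at substituted nitrogen path, 8.5 kcal/mol.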